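`CC(=O)c1ccc([C:9](=[O:10])[CH:5]=[C:6]=[O:2])cc1.[CH:1]#[CH:3]>>CC(=O)c1ccc(-[c:9]2[o:10][cH:1][cH:3][c:6](=[O:2])[cH:5]2)cc1`

`C[Si](C)(C)[C:9](=[O:10])[CH:5]=[C:6]=[O:2].[CH:1]#[CH:3]>>C[Si](C)(C)[c:9]1[o:10][cH:1][cH:3][c:6](=[O:2])[cH:5]1`

Taken from left to right as drawn, the one reaction is a [4+2] cycloaddition of an alpha-oxoketene with an alkyne to a 4H-pyran-4-one and so is the other.

Same in both: the alkyne on the left-hand side, C1 and C3 with one hydrogen each, and the chain it pairs with, where the carbonyl carbon C9 with its oxygen O10 is joined to C5, which carries one hydrogen and is double-bonded to the ketene carbon C6, with O2 at the end. The 4-acetylphenyl member is the reaction drawn first, the trimethylsilyl member the one drawn second. Each left-hand side is two separate molecules; each right-hand side is one molecule with a six-membered ring. Its ring atoms, in order, are O10, C1, C3, C6, C5 and C9. Two bonds form, O10-C1 and C6-C3, and these close the ring. No pair of atoms bonded on the left-hand side comes apart on the right-hand side. O10-C9 drops to a single bond, C5-C6 drops to a single bond, C1-C3 goes from a triple to a double bond, and C9-C5 rises to a double bond. The one group changed is the one on C9: 4-acetylphenyl in the one member, trimethylsilyl in the other. On the left-hand side it sits on the carbonyl carbon, on the right-hand side on the ring carbon between O10 and C5, so on both sides directly on an atom whose bonds change. The trimethylsilyl group is bound to C9 through silicon; the 4-acetylphenyl group is bound through a benzene ring carbon, with its acetyl group at the para position, further off.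

The reaction energies compared are electronic ones, for the gas phase; lower means more negative or less positive, and a lower member is named only where the two differ by more than 1.0 kcal/mol; for both members the reaction energy is taken between the separate, relaxed molecules of the two sides, right-hand side less left-hand side; reactants and products keep the structures optimised at B3LYP-D3(BJ)/def2-SVP, at whichever level their energy is computed.

The 4-acetylphenyl member's reaction energy at B3LYP-D3(BJ)/def2-SVP amounts to -64.5 kcal/mol, the trimethylsilyl member's to -68.7 kcal/mol; the trimethylsilyl member's reaction energy is the lower of the two, by 4.2 kcal/mol.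

At B3LYP-D3(BJ)/def2-TZVP the reaction energy of the 4-acetylphenyl member is -57.2 kcal/mol and that of the trimethylsilyl member -61.3 kcal/mol: the trimethylsilyl member is lower in reaction energy by 4.1 kcal/mol.

On paper, the trimethylsilyl member's reaction forwards and the 4-acetylphenyl member's backwards add up to an exchange, whose energy is the trimethylsilyl member's reaction energy less the 4-acetylphenyl member's.

Putting B3LYP-D3(BJ)/def2-TZVP in place of B3LYP-D3(BJ)/def2-SVP shifts the 4-acetylphenyl member's reaction energy by +7.3 kcal/mol and the trimethylsilyl member's by +7.4 kcal/mol: the difference goes from -4.2 kcal/mol to -4.1 kcal/mol, a change of 0.1 kcal/mol.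

In this class, where 333 pairs of 229 reactions are counted, one reaction energy shifts by 7.8 kcal/mol and a pair's difference by 0.3 kcal/mol (median sizes); in eight pairs out of ten the difference changes by 0.7 kcal/mol at most; for the 217 pairs that can be ranked at B3LYP-D3(BJ)/def2-SVP, the ranking at B3LYP-D3(BJ)/def2-TZVP is the same in 210, reversed in none and too close to call in 7; this pair was itself counted.

On a further pair from this class, the difference at B3LYP-D3(BJ)/def2-SVP serves as the estimate at B3LYP-D3(BJ)/def2-TZVP, to within 0.7 kcal/mol eight times out of ten; the ranking is kept in 210 of 217 ranked pairs; single reaction energies are shifted at least twice as much, 7.8 kcal/mol against 0.3 kcal/mol in the median; the counts compare one setting with the other and give no verdict on either level.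

For this pair the rule is off by 0.1 kcal/mol, a miss within the 0.7 kcal/mol that covers eight pairs in ten; at B3LYP-D3(BJ)/def2-SVP as at B3LYP-D3(BJ)/def2-TZVP, the lower reaction energy belongs to the trimethylsilyl member.

How often such an estimate holds was counted on some computed cases of the class; for further cases it may hold less often.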